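Looking at the open-chain reactant, the forecaster thought that nothing in it would pay for so many bonds changing in one motion. It reasoned that no group in the molecule could steady whatever charge might develop, and it expected only mild help from the ketone.

Structures, for my own reference. The reactant is `[H]/N=[CH:5]/CC(=O)/[C:3](=[N:9]\[H])[CH3:4]`. The products are `[H]/N=[C:5]1/CC(=O)[C:3]12[NH:9][CH2:4]2` and `[H][H]`. Read off the drawings: C3-C5 forms, which closes a four-membered ring holding the ketone carbon. C4-N9 forms, which closes a three-membered ring with nitrogen in it. Both rings share C3, so the product is a spiro compound. C5-H5 breaks and C4-H4 breaks. H5-H4 forms, and that pair is the second product. The reacting atoms make a ring of six at the saddle point.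

The rest of the forecast went like this. The forecaster judged that the two small rings joined at one carbon would make the product costly. It thought that the hydrogen molecule would be a poor reward for giving up two carbon-hydrogen bonds. From that it expected a reaction strongly against the energy gradient and a transition state that would look like the product. It reasoned that the new carbon-carbon and carbon-nitrogen bonds should be largely in place before the hydrogens could leave. For the barrier it expected a very high value, since it thought that even a plain extrusion of dihydrogen would be expensive and that two ring closures would add to the cost. It expected C4-H4 to be stretched but not cleaved. It expected C4-N9 to have contracted from its separation in the reactant as the three-membered ring took shape.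

Now the calculation, geometry before anything else. The saddle point shows lengths of 0.91 Å for H5-H4 and 1.85 Å for C3-C5 and 2.08 Å for C4-N9 and 1.65 Å for C5-H5 and 1.52 Å for C4-H4 at the transition state. A note on definitions: the charges are IAO charges and the bond orders are of Wiberg's kind, in the IAO basis, at B3LYP-D3(BJ)/def2-SVP on the data set's geometries. The three forming bonds come next: the calculation gives an H5-H4 bond order of 0.54 at the transition state, a C3-C5 bond order of 0.57 and a C4-N9 bond order of 0.44. For the two bonds to hydrogen: the bond order of C5-H5 at the transition state, 0.27, is smaller than that of C4-H4, 0.37. The imine bond at the spiro carbon is worth a look too, and the calculation gives a C3-N9 bond order of 1.35 at the transition state. On the two ring closures: C3-C5 is further along than C4-N9 at the transition state. On the two bonds at C4: C4-H4 is further along than C4-N9 at the transition state. The guess that the new carbon-carbon and carbon-nitrogen bonds would be largely in place before the hydrogens could leave does not hold. As an overall figure, on average the several forming and breaking bonds stand at 57% of their change in bond order at the transition state, and the calculation gives a synchronicity of 0.92 at the transition state.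

Then the energies. Convention for these notes: the level is B3LYP-D3/TZVP in the gas phase and the energies are given in electronic energy, unless something else is named; a barrier is counted from the reactant as the data set optimised it on its own. The RGD1 data set reports no path followed from this saddle point at a DFT level; it assigned the saddle point to this reaction with a trained classifier; the energies, at B3LYP-D3/TZVP, are the set's own, and the bond orders and charges are ours, at B3LYP-D3(BJ)/def2-SVP on the set's geometries. The calculation gives a 131.3 kcal/mol barrier in electronic energy at B3LYP-D3/TZVP in the gas phase (above the reactant as the data set optimised it on its own). For the balance of the two sides it gives a reaction energy of 54.1 kcal/mol in electronic energy at B3LYP-D3/TZVP in the gas phase (between the molecules of the two sides, each as the data set optimised it on its own). For the way back it gives a reverse barrier of 77.2 kcal/mol in electronic energy at B3LYP-D3/TZVP in the gas phase (above the separate products, each as the data set optimised it on its own).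

Verdicts, item by item. On the barrier: the blind forecast of 100.0 kcal/mol for the barrier in electronic energy at B3LYP-D3/TZVP in the gas phase (above the reactant as the data set optimised it on its own) was 31.3 kcal/mol too low. On the look of the transition state: the blind forecast that the transition state would be late does not hold: the transition state is central. On the closing three-membered ring: the blind forecast of 1.95 Å for C4-N9 at the transition state was 0.13 Å too short, which counts as a hit. On the methyl carbon-hydrogen bond: the forecast of 1.50 Å for C4-H4 was 0.02 Å too short, which counts as a hit.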